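`CC(C)(C)OC(=O)[C@H:9](C)[C:6](=O)[N:7]=[N+:2]=[N-:4]>>CC(C)(C)OC(=O)[C@H:9](C)[N:7]=[C:6]=O.[N:2]#[N:4]`

`COC[C@H:9](C)[C:6](=O)[N:7]=[N+:2]=[N-:4]>>COC[C@H:9](C)[N:7]=[C:6]=O.[N:2]#[N:4]`

The two reactions shown share their class: either one, taken from left to right as drawn, is a Curtius rearrangement.

The tert-butoxycarbonyl member and the methoxymethyl member share one reacting unit: C9 is bonded to the carbonyl carbon C6, and C6 carries the azide chain through N7, with N2 in the middle of that chain and N4 at its end. On the left-hand side of each reaction stands one molecule, the acyl azide. On the right-hand side stand two molecules: an isocyanate, in which N7 is bonded to C9 and to C6, and dinitrogen, made up of N2 and N4. The changes in bonding are the same in both members. C9-N7 is a new bond, and C6-N7 rises to a double bond. N2-N4, a double bond in the azide, is a triple bond in dinitrogen. C9-C6 is lost, and N7-N2 breaks. The two members differ in one group, which stands on C9: the tert-butoxycarbonyl group in the tert-butoxycarbonyl member, the methoxymethyl group in the methoxymethyl member. On the left-hand side and on the right-hand side alike, that group sits directly on an atom whose bonds change.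

Either member's reaction energy is a difference between the separate, relaxed molecules of the two sides: right-hand side less left-hand side; reaction energies are ranked with their signs, the more negative being the lower, and not ranked at 1.0 kcal/mol or less apart; the four numbers rest on the structures optimised in the gas phase; the reaction energies compared are electronic ones, from the single level B3LYP-D3(BJ)/def2-SVP. The tert-butoxycarbonyl member's reaction energy in the gas phase amounts to -45.0 kcal/mol, the methoxymethyl member's to -46.1 kcal/mol: a difference of 1.1 kcal/mol, and the methoxymethyl member lies lower. In a conductor-like polarizable continuum model of acetonitrile the reaction energy of the tert-butoxycarbonyl member is -44.7 kcal/mol and that of the methoxymethyl member -46.1 kcal/mol; the methoxymethyl member's reaction energy is the lower of the two, by 1.4 kcal/mol. Run the methoxymethyl member's reaction forwards and the tert-butoxycarbonyl member's backwards, on paper: the energy of that exchange is the methoxymethyl member's reaction energy less the tert-butoxycarbonyl member's. Between the gas phase and the conductor-like model of acetonitrile the shifts in reaction energy are +0.3 kcal/mol for the tert-butoxycarbonyl member, 0.0 kcal/mol for the methoxymethyl member; the difference reads -1.1 kcal/mol in the gas phase and -1.4 kcal/mol in the conductor-like model of acetonitrile and so changes by 0.3 kcal/mol. For this class the count runs over 297 pairs, which draw on 203 reactions: a reaction energy shifts by 0.6 kcal/mol in the median, a difference by 0.4 kcal/mol (sizes only); eight in ten differences change by 0.9 kcal/mol at most; ranking is possible in the gas phase for 148 pairs: in the conductor-like model of acetonitrile the ranking comes out the same in 124, opposite in none, too close to call in 24; this pair was itself counted. Given a further pair from this class, carry the difference in the gas phase over unchanged; eight times out of ten the difference in the conductor-like model of acetonitrile lies within 0.9 kcal/mol of that; the ranking is kept in 124 of 148 ranked pairs; single reaction energies are shifted more, but less than twice as much: 0.6 kcal/mol against 0.4 kcal/mol in the median; the counts compare one setting with the other and give no verdict on the continuum model. Held against that rule, this pair's difference changes by 0.3 kcal/mol, within the rule's 0.9 kcal/mol; the ranking is the same both times: the methoxymethyl member lies lower in the gas phase and in the conductor-like model of acetonitrile.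

How often such an estimate holds was counted on some computed cases of the class; for further cases it may hold less often.

The gas-phase reaction energies are better taken from ωB97M-V/def2-TZVP, which on the same geometries gives -54.7 kcal/mol for the tert-butoxycarbonyl member and -55.1 kcal/mol for the methoxymethyl member.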